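`C[Si:9](C)(C)[N:1]1C[C@H](CC#N)[C:5]1=[O:3]>>C[Si:9](C)(C)[O:3][C:5]1=[N:1]C[C@@H]1CC#N`

`C[Si:9](C)(C)[N:1]1CC[C:5]1=[O:3]>>C[Si:9](C)(C)[O:3][C:5]1=[N:1]CC1`

Each of the two reactions drawn here, read from left to right, is a 1,3-shift of a silyl group from nitrogen to oxygen.

The single change between the two structures is one group: the cyanomethyl member bears a cyanomethyl group on a ring carbon, and the hydrogen member bears a hydrogen atom at that position. Both reactants are lactams with a four-membered ring of one nitrogen and three carbons, and a trimethylsilyl group stands on the ring nitrogen. Within the ring, N1 is bonded to a methylene carbon and to the carbonyl carbon C5, which carries O3. The changed position lies between that methylene carbon and C5. In both reactions, Si9-O3 forms and Si9-N1 breaks, N1-C5 rises to a double bond and C5-O3 drops to a single bond. The cyanomethyl group, a methylene carbon that carries a cyano group, therefore stands on the carbon next to C5. That carbon is bonded to no other reacting atom and gains or loses no bond. Each product keeps the four-membered ring, which now holds a carbon-nitrogen double bond. In each product, C5 carries the trimethylsilyl group through O3, and N1 has lost its silicon. The cyanomethyl member's product retains the cyanomethyl group on its ring carbon.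

Two barriers that lie 1.0 kcal/mol or less apart count as too close to call; the geometries come from B3LYP-D3(BJ)/def2-SVP for both levels; the kind of energy and the medium stay the same throughout: electronic energy, in the gas phase; a barrier means, for both members, the height above the reactant at its lowest located minimum.

At B3LYP-D3(BJ)/def2-SVP the calculation gives 39.8 kcal/mol for the cyanomethyl member and 38.8 kcal/mol for the hydrogen member: the two lie 1.0 kcal/mol apart, too close to call.

For the cyanomethyl member the barrier at ωB97M-V/def2-TZVP is 36.0 kcal/mol, for the hydrogen member it is 34.9 kcal/mol; the gap is 1.1 kcal/mol, and the lower barrier is the hydrogen member's.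

From B3LYP-D3(BJ)/def2-SVP to ωB97M-V/def2-TZVP the cyanomethyl member's barrier moves by -3.8 kcal/mol and the hydrogen member's by -3.9 kcal/mol; the gap, the hydrogen member's barrier less the cyanomethyl member's, goes from -1.0 kcal/mol to -1.1 kcal/mol: a move of 0.1 kcal/mol.

Among 244 counted pairs that 171 reactions of the class form, a single barrier moves by a median of 2.1 kcal/mol, the gap of a pair by a median of 0.4 kcal/mol, signs left aside; eight of ten gaps stay within 0.8 kcal/mol; where the gap is called at B3LYP-D3(BJ)/def2-SVP, in 162 pairs, the order holds at ωB97M-V/def2-TZVP in 134, turns in none and is too close to call in 28; this pair is among those counted.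

Where a further pair of the class comes in, take the gap at B3LYP-D3(BJ)/def2-SVP as the estimate of the gap at ωB97M-V/def2-TZVP, usually to within 0.8 kcal/mol; a single barrier is another matter: its median move, 2.1 kcal/mol, is at least twice the gap's, 0.4 kcal/mol; these numbers leave aside how near either level comes to the truth.

The gap of this pair moves by 0.1 kcal/mol, which lies within the 0.8 kcal/mol that covers eight cases of ten; the order of the two is too close to call at B3LYP-D3(BJ)/def2-SVP and called at ωB97M-V/def2-TZVP, with the hydrogen member the lower.

How often such an estimate holds was counted on some computed cases of the class; for further cases it may hold less often.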